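Which bonds have to be made and broken, atom by atom? Read the labels off the reaction: `FC(F)(F)[C:4]([CH:7]=[CH2:3])=[O:2].C1CO[CH:5]=[CH:9]C1>>FC(F)(F)[C:4]1=[CH:7][CH2:3][C@@H:5]2OCCC[C@@H:9]2[O:2]1`. The step drawn here, read from left to right, is a hetero-Diels-Alder reaction of a heterodiene with an alkene.

You need two new bonds, C3-C5 and O2-C9. And what is gone? As drawn, no bond breaks outright: C3-C7, C4-O2 and C5-C9 each drop to a single bond, while C7-C4 rises to a double bond.

What are the molecules? On the left, `[CH2:3]=[CH:7][C:4](=[O:2])C(F)(F)F` is a ketone: its carbonyl carbon C4 carries O2, a trifluoromethyl group and C7. C7 has one hydrogen and is joined to C3, a methylene end. The partner, `[CH:9]1=[CH:5]OCCC1`, is a six-membered ring with one oxygen in it. That oxygen is bonded to C5, and C9 carries a ring methylene; C5 and C9 each have one hydrogen.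

On the right stands one molecule, `FC(F)(F)[C:4]1=[CH:7][CH2:3][C@@H:5]2OCCC[C@@H:9]2[O:2]1`. C3, C5, C9, O2, C4 and C7 make up a new six-membered ring, and that ring shares C5 and C9 with the ring of the partner. C3 is now a methylene between C7 and C5, and O2 links C4 to C9. C5 and C9 are drawn as stereocentres.

Both levels are run on one set of geometries, from B3LYP-D3(BJ)/def2-SVP; the energies are electronic, in the gas phase; each reaction energy is taken between the separate, relaxed molecules of the two sides. This step's reaction energy is -21.9 kcal/mol at B3LYP/def2-SVP and -29.3 kcal/mol at B3LYP-D3(BJ)/def2-SVP; that is a shift of -7.4 kcal/mol. For this class (174 counted steps), the same change of level shifts the reaction energy by -6.8 kcal/mol in the median, by -8.8 kcal/mol to -5.6 kcal/mol in eight of ten; this step, one of those counted, lies inside that span. For a further step of this class, its reaction energy at B3LYP/def2-SVP less 6.8 kcal/mol stands for the one at B3LYP-D3(BJ)/def2-SVP; 2.0 kcal/mol is the margin, as far as that span reaches from the median; the margin tells how well the one level can stand in for the other in this class, not how accurate either is. On this step: -21.9 kcal/mol less 6.8 kcal/mol gives -28.7 kcal/mol; the value computed at B3LYP-D3(BJ)/def2-SVP is -29.3 kcal/mol, a gap of 0.6 kcal/mol, inside the margin.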